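A: Start from the left side of `C/[N:1]=[CH:8]/[O:4][C:7](=O)c1ccncc1>>C[N:1]([CH:8]=[O:4])[C:7](=O)c1ccncc1`. N1 carries a methyl group and is double-bonded to C8. C8 bears one hydrogen and O4, and O4 is joined to C7, a carbonyl carbon that carries the pyridine ring.

B: And on the right?

A: N1 holds the methyl group, C8 and C7, while C8 keeps its hydrogen and has O4 as a carbonyl oxygen. So N1-C7 forms and O4-C7 breaks. C8-O4 rises to a double bond, and C8-N1 drops to a single bond.

A: As drawn, from left to right, this step is a Mumm rearrangement.

B: What would one expect of the climb, from the structures alone?

A: The forecaster reasoned that N1 had to attack C7 with O4 still attached. It thought the angles at C7 and C8 would be badly distorted. It argued that the pyridine ring would make C7 electrophilic and would ease the attack. The forecaster concluded that the climb would exceed that of an ordinary acyl transfer between two molecules.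

B: And the energy of the whole step?

A: The forecaster reasoned that the product nitrogen would delocalise its lone pair into both carbonyl groups. It expected a clearly favourable step. It assumed that the pyridyl carbonyl would stay conjugated on both sides, so it judged the gain moderate.

B: How high is the saddle point, then?

A: What follows is electronic energy at ωB97M-V/def2-TZVP on geometries from B3LYP-D3(BJ)/def2-SVP in the gas phase wherever nothing else is named, with each barrier counted from the reactant at its lowest located minimum. The calculation finds a 23.8 kcal/mol barrier in electronic energy above the reactant at its lowest located minimum at ωB97M-V/def2-TZVP//B3LYP-D3(BJ)/def2-SVP in the gas phase. The blind forecast of 32.0 kcal/mol for the barrier in electronic energy above the reactant at its lowest located minimum at ωB97M-V/def2-TZVP//B3LYP-D3(BJ)/def2-SVP in the gas phase came out 8.2 kcal/mol too high.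

B: What do other levels give on those same structures?

A: With the saddle point and the minima on both sides kept as optimised at B3LYP-D3(BJ)/def2-SVP, the barrier in electronic energy above the reactant at its lowest located minimum in the gas phase comes to 22.0 kcal/mol at B3LYP-D3(BJ)/def2-SVP, 21.9 kcal/mol at B3LYP-D3(BJ)/6-31G(d), 21.8 kcal/mol at PBE0-D3(BJ)/def2-SVP and 23.8 kcal/mol at ωB97M-V/def2-TZVP.

B: And measured against the level of the geometry?

A: For the change of basis set, set against B3LYP-D3(BJ)/def2-SVP, B3LYP-D3(BJ)/6-31G(d)//B3LYP-D3(BJ)/def2-SVP moves the barrier, counted from the reactant at its lowest located minimum, by 0.1 kcal/mol, which counts as about the same, both in electronic energy in the gas phase. For the change of functional, set against B3LYP-D3(BJ)/def2-SVP, PBE0-D3(BJ)/def2-SVP//B3LYP-D3(BJ)/def2-SVP moves the barrier, counted from the reactant at its lowest located minimum, by 0.2 kcal/mol, which counts as about the same, both in electronic energy in the gas phase.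

B: What happens once a continuum surrounds the molecule?

A: Take the polar medium to begin with: going from the gas phase to the SMD (solvation model based on density) continuum model of acetonitrile at B3LYP-D3(BJ)/def2-SVP, in electronic energy, lowers the barrier, counted from the reactant at its lowest located minimum, by 1.5 kcal/mol.

B: And the two remaining continuum models?

A: With the one, going from the gas phase to a conductor-like polarizable continuum model of toluene at B3LYP-D3(BJ)/def2-SVP, in electronic energy, moves the barrier, counted from the reactant at its lowest located minimum, by 0.5 kcal/mol, which counts as about the same. With the other, going from the gas phase to the SMD (solvation model based on density) continuum model of toluene at B3LYP-D3(BJ)/def2-SVP, in electronic energy, lowers the barrier, counted from the reactant at its lowest located minimum, by 1.4 kcal/mol.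

B: Where does the step lead?

A: The path ends with a -15.6 kcal/mol reaction energy in electronic energy between the minima at the two ends of the path at ωB97M-V/def2-TZVP//B3LYP-D3(BJ)/def2-SVP in the gas phase. The same minima give a -17.7 kcal/mol reaction energy in electronic energy between the minima at the two ends of the path at B3LYP-D3(BJ)/def2-SVP in the gas phase.

B: And the separate molecules?

A: They show a -17.7 kcal/mol reaction energy in electronic energy between the separate, relaxed molecules of the two sides at ωB97M-V/def2-TZVP//B3LYP-D3(BJ)/def2-SVP in the gas phase. The blind forecast of -15.0 kcal/mol for the reaction energy in electronic energy between the separate, relaxed molecules of the two sides at ωB97M-V/def2-TZVP//B3LYP-D3(BJ)/def2-SVP in the gas phase came out 2.7 kcal/mol too high.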